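The starting material `C[C@H:4]1C[CH:3]=CC[O:5]1` is a six-membered ring holding one oxygen, O5, and one carbon-carbon double bond. C4 sits next to O5 and carries a methyl group and the hydrogen H4. One methylene group along the ring from C4 comes C3, an alkene carbon that carries H3. On the other side of the double bond a second methylene group leads back to O5.

In the step under study both of these hydrogens leave the ring. The bond C4-H4 breaks, the bond C3-H3 breaks, and the bond H4-H3 forms, so a molecule of hydrogen, `[H][H]`, is set free. What stays is drawn as `C[C:4]1=[O+:5]CC=[C-:3]C1`: C4-O5 rises to a double bond, with a formal positive charge on O5, and C3 keeps its double bond but is drawn with a formal negative charge where H3 used to be. At the saddle point the reacting atoms form a ring of five atoms: C4, H4, H3, C3 and the methylene carbon between C3 and C4.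

Two carbon-hydrogen bonds are given up and the product carries separated formal charges. How high is the climb to the saddle point, and how does the answer depend on the method that is asked? One note on conventions comes ahead of any number: energies are given in electronic energy at B3LYP-D3(BJ)/def2-SVP in the gas phase, unless something else is named, and a barrier is counted from the minimum at the reactant end of the path.

For the climb, the calculation gives a 106.7 kcal/mol barrier in electronic energy above the minimum at the reactant end of the path at B3LYP-D3(BJ)/def2-SVP in the gas phase. For the whole step it gives a reaction energy of 96.3 kcal/mol in electronic energy between the minima at the two ends of the path at B3LYP-D3(BJ)/def2-SVP in the gas phase.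

What does the same functional give when its dispersion term is left out? The calculation then gives a 108.6 kcal/mol barrier in electronic energy above the minimum at the reactant end of the path at B3LYP/def2-SVP//B3LYP-D3(BJ)/def2-SVP in the gas phase, beside a reaction energy of 96.0 kcal/mol in electronic energy between the minima at the two ends of the path at B3LYP/def2-SVP//B3LYP-D3(BJ)/def2-SVP in the gas phase. As for the term itself, at B3LYP-D3(BJ)/def2-SVP, in electronic energy, the D3(BJ) dispersion term lowers the barrier, counted from the minimum at the reactant end of the path, by 1.9 kcal/mol.

Next comes the other functional, with its own basis set. Here the calculation gives a 114.8 kcal/mol barrier in electronic energy above the minimum at the reactant end of the path at M06-2X/def2-TZVP//B3LYP-D3(BJ)/def2-SVP in the gas phase, and for the whole step a reaction energy of 99.7 kcal/mol in electronic energy between the minima at the two ends of the path at M06-2X/def2-TZVP//B3LYP-D3(BJ)/def2-SVP in the gas phase. Set against the starting method, going from B3LYP-D3(BJ)/def2-SVP to M06-2X/def2-TZVP//B3LYP-D3(BJ)/def2-SVP, in electronic energy in the gas phase, raises the barrier, counted from the minimum at the reactant end of the path, by 8.1 kcal/mol.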